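The beta-lactone `N#CC[C@H:8]1[CH2:1][O:3][C:9]1=O` is a four-membered ring of C8, C1, O3 and C9. C9 is the carbonyl carbon of the ring ester: it carries an exocyclic oxygen atom and is bonded to the ring oxygen O3 and to C8. C8 carries one hydrogen and a side chain, a methylene group that ends in a cyano group, and it is the one stereocentre of the molecule as drawn. The cyano group stands one carbon away from C8. C1 is a methylene group between C8 and O3, with nothing on it beyond its two hydrogens. The step as drawn is `N#CC[C@H:8]1[CH2:1][O:3][C:9]1=O>>N#CC[CH:8]=[C:9]=O.[CH2:1]=[O:3]`. As drawn, from left to right, this step is a [2+2] cycloreversion of a beta-lactone to a ketene and a carbonyl compound.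

The four ring bonds make up two opposite pairs. C8-C1 and O3-C9 share no atom, and these two bonds break. The other pair is C8-C9 and C1-O3, and each of these rises to a double bond. One molecule becomes two, no hydrogen changes its atom, and no species in the step carries a formal charge. In the ketene `N#CC[CH:8]=[C:9]=O`, C8 bears its hydrogen, the side chain and a double bond to C9, and C9 has two double bonds, one to C8 and one to the carbonyl oxygen. The side chain stands outside the list of changing bonds and passes whole into this product, which has no stereocentre. The second product is formaldehyde, `[CH2:1]=[O:3]`, in which C1 bears two hydrogens and a double bond to O3.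

The geometries come from B3LYP-D3(BJ)/def2-SVP; the barriers, electronic energies in the gas phase, count from the reactant at its lowest located minimum. At M06-2X/def2-TZVP this step's barrier is 63.3 kcal/mol, at ωB97M-V/def2-TZVP 63.6 kcal/mol: a move by +0.3 kcal/mol. The class's own record, 161 steps computed alike: a median move of +0.7 kcal/mol, eight of ten from +0.1 kcal/mol to +1.6 kcal/mol: this step lies inside that span. Add the class's median to a barrier at M06-2X/def2-TZVP: in eight of ten or more of these steps the sum lay within 0.9 kcal/mol of the barrier at ωB97M-V/def2-TZVP; on a next step of the class allow for as much. For this step the sum is 64.0 kcal/mol and the barrier at ωB97M-V/def2-TZVP 63.6 kcal/mol: 0.4 kcal/mol apart, within the allowance.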